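`C=C/[CH:7]=[N+:3](/C)[CH2-:2].C[C:6]#[C:5]C(F)(F)F>>C=C[C@@H:7]1[N:3](C)[CH2:2][C:5](C(F)(F)F)=[C:6]1C`

`C=C/[CH:7]=[N+:3](/C)[CH2-:2].CS[C:5]#[C:6]C>>C=C[C@H:7]1[N:3](C)[CH2:2][C:5](SC)=[C:6]1C`

The pair shown is made of two reactions of a single class: from left to right as drawn, a 1,3-dipolar cycloaddition of an azomethine ylide to an alkyne each time.

The trifluoromethyl member and the methylthio member start from one azomethine ylide: C7 carries a vinyl group and is double-bonded to N3, N3 carries a methyl group and a formal positive charge, and C2, a methylene end on N3, carries a formal negative charge. The second molecule on the left-hand side of each reaction is an alkyne with the triple bond C6-C5 and a methyl group on C6. On the right-hand side of each reaction stands one molecule with a ring of five atoms: N3, C2, C5, C6 and C7. The bonds C7-C6 and C2-C5 are new there, and they join the two molecules of the left-hand side. The triple bond C6-C5 has become a double bond, the double bond C7-N3 a single bond, and the formal charges on N3 and C2 are gone. No pair of atoms bonded on the left-hand side is parted on the right-hand side. The one group that is changed stands on C5: a trifluoromethyl group, bound through its carbon, in the trifluoromethyl member, and a methylthio group, bound through its sulfur, in the methylthio member. On both sides of each reaction it is attached directly to C5, an atom whose bonds change.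

Reactants and products keep the structures optimised at B3LYP-D3(BJ)/def2-SVP, at whichever level their energy is computed; either member's reaction energy is a difference between the separate, relaxed molecules of the two sides: right-hand side less left-hand side; which member has the lower, that is the more negative, reaction energy is said only for differences above 1.0 kcal/mol; gas phase and electronic energy are common to the four reaction energies. At B3LYP-D3(BJ)/def2-SVP, -81.2 kcal/mol is computed as the reaction energy of the trifluoromethyl member, -77.2 kcal/mol as that of the methylthio member: the trifluoromethyl member is lower in reaction energy by 4.0 kcal/mol. At B3LYP-D3(BJ)/def2-TZVP the reaction energy of the trifluoromethyl member is -73.2 kcal/mol and that of the methylthio member -69.6 kcal/mol: the trifluoromethyl member is lower in reaction energy by 3.6 kcal/mol. The difference, the methylthio member's reaction energy less the trifluoromethyl member's, is what a formal exchange would cost or give: the methylthio member's reaction forwards together with the trifluoromethyl member's backwards. From B3LYP-D3(BJ)/def2-SVP to B3LYP-D3(BJ)/def2-TZVP, +8.0 kcal/mol is the shift of the trifluoromethyl member's reaction energy and +7.6 kcal/mol that of the methylthio member's; with its sign, the difference is +4.0 kcal/mol before and +3.6 kcal/mol after the change, 0.4 kcal/mol apart. The count for this class covers 545 pairs built from 374 reactions: 0.5 kcal/mol is the median size of a difference's change, 7.3 kcal/mol that of a reaction energy's shift; in eight pairs out of ten the change is 0.9 kcal/mol or less; a lower member is named at B3LYP-D3(BJ)/def2-SVP in 468 pairs; at B3LYP-D3(BJ)/def2-TZVP that member stays lower in 448, gives way in none, and the call is too close in 20; this pair was itself counted. If the pair is a new one of this class, no correction is applied: the difference at B3LYP-D3(BJ)/def2-SVP is taken over at B3LYP-D3(BJ)/def2-TZVP, and eight times out of ten that misses by 0.9 kcal/mol or less; of the 468 ranked pairs the ranking survives in 448; single reaction energies are shifted at least twice as much, 7.3 kcal/mol against 0.5 kcal/mol in the median; whether either level is right in itself, these counts do not say. Held against that rule, this pair's difference changes by 0.4 kcal/mol, within the rule's 0.9 kcal/mol; at B3LYP-D3(BJ)/def2-SVP as at B3LYP-D3(BJ)/def2-TZVP, the lower reaction energy belongs to the trifluoromethyl member.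

How often such an estimate holds was counted on some computed cases of the class; for further cases it may hold less often.

On the same geometries the more reliable ωB97M-V/def2-TZVP gives reaction energies of -86.6 kcal/mol for the trifluoromethyl member and -82.5 kcal/mol for the methylthio member.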